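In `CC(C)[N+:1](=[CH2:2])[C-:7](C#N)[C:9](C#N)=[O:6]>>CC(C)[N:1]1[CH2:2][O:6][C:9](C#N)=[C:7]1C#N` the bond to be made is C2-O6, and every other pair of atoms joined on the left stays joined on the right. N1-C2 drops to a single bond, C9-O6 drops to a single bond, and C7-C9 rises to a double bond. The positive charge drawn on N1 and the negative charge drawn on C7 are both gone from the drawing on the right. The isopropyl group stays on N1, and each of C7 and C9 keeps its cyano group. The product carries a five-membered ring.

As drawn, from left to right, this step is a ring closure of an acyl azomethine ylide to a 4-oxazoline.

How high is the saddle point between the open chain and the ring? One saddle point can carry several numbers, each of them correct, and so the terms of the count come first. The setting, unless another is named: electronic energy, ωB97M-V/def2-TZVP//B3LYP-D3(BJ)/def2-SVP, the gas phase, with a barrier measured from the reactant at its lowest located minimum. On those terms the calculation arrives at a barrier of 8.0 kcal/mol at ωB97M-V/def2-TZVP//B3LYP-D3(BJ)/def2-SVP in the gas phase, in electronic energy, above the reactant at its lowest located minimum.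

From what other point can the count begin? The reactant is one molecule, and every count here starts on it. The minimum at the reactant end of the path is a second starting point. The same saddle point also stands at a barrier of 6.9 kcal/mol at ωB97M-V/def2-TZVP//B3LYP-D3(BJ)/def2-SVP in the gas phase, in electronic energy, above the minimum at the reactant end of the path.

What happens to the number when the geometries stay as they are and the level of theory changes? On the geometries optimised at B3LYP-D3(BJ)/def2-SVP, the saddle point's and those of the minima on both sides, the barrier in electronic energy above the reactant at its lowest located minimum in the gas phase comes to 9.7 kcal/mol at B3LYP-D3(BJ)/def2-SVP, 10.0 kcal/mol at M06-2X/6-31G(d), 8.3 kcal/mol at PBE0-D3(BJ)/def2-TZVP, 8.9 kcal/mol at ωB97X-D/def2-TZVP and 8.0 kcal/mol at ωB97M-V/def2-TZVP.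

Which way does the barrier move when a level is set directly beside the one that produced the geometries? Three such pairs can be taken in turn. To begin with, set against B3LYP-D3(BJ)/def2-SVP, M06-2X/6-31G(d)//B3LYP-D3(BJ)/def2-SVP moves the barrier, counted from the reactant at its lowest located minimum, by 0.3 kcal/mol: the two values count as about the same; both barriers are in electronic energy in the gas phase. Next, set against B3LYP-D3(BJ)/def2-SVP, PBE0-D3(BJ)/def2-TZVP//B3LYP-D3(BJ)/def2-SVP lowers the barrier, counted from the reactant at its lowest located minimum, by 1.4 kcal/mol; both barriers are in electronic energy in the gas phase. For the third pair, set against B3LYP-D3(BJ)/def2-SVP, ωB97X-D/def2-TZVP//B3LYP-D3(BJ)/def2-SVP moves the barrier, counted from the reactant at its lowest located minimum, by 0.8 kcal/mol: the two values count as about the same; both barriers are in electronic energy in the gas phase.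

Where does the step lead once the ring has closed? The answer lies in the energy of the ring against that of the open chain.

The step shows a -3.1 kcal/mol reaction energy at B3LYP-D3(BJ)/def2-SVP in the gas phase, in electronic energy, between the minima at the two ends of the path.

It has a -7.8 kcal/mol reaction energy at ωB97M-V/def2-TZVP//B3LYP-D3(BJ)/def2-SVP in the gas phase, in electronic energy, between the minima at the two ends of the path.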